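Look at the two starting molecules before anything else. The first is `N#C[C:5]1=[CH:1]CC[CH:2]=[CH:9]1`, a six-membered ring that holds two conjugated double bonds. Follow the labels round: C1 is double-bonded to C5, C5 is single-bonded to C9, and C9 is double-bonded to C2. The cyano group sits on C5, which means it stands next to the diene end C1 and two atoms away from the other end, C2. Two unlabelled methylene groups join C1 and C2 on the back of the ring. The second molecule is `[CH2:4]=[O:8]`, with a methylene carbon C4 and an oxygen O8 and nothing else.

What can these two do with each other? The two ends of the diene can each take one atom of the carbon-oxygen double bond, and a bicyclic ether results. The two ends of the diene are different, and the two atoms of the small molecule are different, so there is a fork.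

On path 2 the reaction is `N#C[C:5]1=[CH:1]CC[CH:2]=[CH:9]1.[CH2:4]=[O:8]>>N#C[C:5]1=[CH:9][C@@H:2]2CC[C@H:1]1[O:8][CH2:4]2`. Here C2-C4 forms and C1-O8 forms, so the oxygen ends up on the carbon beside the cyano-bearing C5. On path 1 the reaction is `N#C[C:5]1=[CH:1]CC[CH:2]=[CH:9]1.[CH2:4]=[O:8]>>N#C[C:5]1=[CH:9][C@H:2]2CC[C@@H:1]1[CH2:4][O:8]2`. Here C1-C4 forms and C2-O8 forms, so the methylene carbon ends up beside C5 and the oxygen goes to the remote end. The rest of the bookkeeping is shared by both paths. C5-C9 rises to a double bond. C1-C5 drops to a single bond. C2-C9 drops to a single bond. C4-O8 drops to a single bond.

Now the open questions. How evenly do the bonds change on each path? Which charge sits on the two diene ends at each transition state? How high is each barrier, and how do the products compare in energy?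

Before any of that you need one convention: bond orders are Wiberg bond orders in the IAO basis and charges are IAO charges, at B3LYP-D3(BJ)/def2-SVP.

Take path 2. Its saddle point shows a synchronicity of 0.90 at the transition state of path 2. On the diene ends you find -0.13 e on C2 at the transition state of path 2 and 0.04 e on C1.

Turn to path 1. Its saddle point shows a synchronicity of 0.81 at the transition state of path 1. The carbon that takes the methylene end now carries -0.11 e on C1 at the transition state of path 1, and the carbon that takes the oxygen carries 0.02 e on C2.

Now you need energies, and a second convention comes with them: energies are given in electronic energy at ωB97M-V/def2-TZVP//B3LYP-D3(BJ)/def2-SVP in the gas phase, unless something else is named, and a barrier is counted from the separated molecules.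

How high are the two barriers from the common zero? In the calculation, from path 1 to path 2 the barrier in electronic energy above the separated molecules at ωB97M-V/def2-TZVP//B3LYP-D3(BJ)/def2-SVP in the gas phase goes down by 1.3 kcal/mol, from 21.5 kcal/mol to 20.2 kcal/mol. As for the verdict, path 2 is favoured over path 1, of the paths computed.

What sets the two transition states apart, then? Start with what they share: the two paths are about the same in the mean share of their change in bond order that the two forming bonds have made, the charge on C4 and the charge on O8, all at the transition state. On the evenness of the bond changes, the synchronicity at the transition state of path 2, 0.90, is larger than that at the transition state of path 1, 0.81.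

Do the products tell the two paths apart? For the two bicyclic ethers, the reaction energy in electronic energy between the separate, relaxed molecules of the two sides at ωB97M-V/def2-TZVP//B3LYP-D3(BJ)/def2-SVP in the gas phase on path 1, -24.8 kcal/mol, and that on path 2, -24.9 kcal/mol, are about the same.

One more look is worth your time, at the level used for the geometries themselves. There, the barrier in electronic energy above the separated molecules at B3LYP-D3(BJ)/def2-SVP in the gas phase on path 1, 15.7 kcal/mol, and that on path 2, 15.0 kcal/mol, are about the same.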